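Let us begin at the reactant end of the path and put the step on the board: `Fc1cccc([C:3]2=[CH:2][CH:4]=[CH:6][C@@H:7]2[SiH3:1])c1>>Fc1cccc([C@@:3]2([SiH3:1])[CH:2]=[CH:4][CH:6]=[CH:7]2)c1`. On the left we have a five-membered carbon ring, and going round it we meet C3, C2, C4, C6 and C7. C7 is the one saturated ring atom, and it carries the silyl group, with silicon labelled Si1, and one hydrogen. Its ring neighbour C3 carries the fluorophenyl group. As drawn on the left, C3-C2 and C4-C6 are the double bonds of the ring. On the right, C3 carries the silyl group and the fluorophenyl group, and C7 keeps its hydrogen.

The step drawn here, read from left to right, is a [1,5]-sigmatropic shift of a silyl group around a cyclopentadiene ring.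

Now we read the changes off the two drawings. Si1-C7 breaks and Si1-C3 forms, so silicon passes to the neighbouring ring carbon. The ring bond between C3 and C7 is drawn single on both sides. Around the rest of the ring the double bonds trade places: C7-C6 rises to a double bond, C2-C4 rises to a double bond, C3-C2 drops to a single bond, and C4-C6 drops to a single bond.

That leaves three things open on our board. Where on the path does the transition state lie? How high is it? And do the bonds change at once, or one after the other?

We need our terms in place for these. What follows is electronic energy at B3LYP-D3(BJ)/def2-SVP in the gas phase wherever nothing else is named, with each barrier counted from the minimum at the reactant end of the path. By bond order is meant the Wiberg bond order in the IAO basis, by charge the IAO charge.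

Our eyes stay on silicon and its distances to the two ring carbons. In the calculation, at 24% of the stretch of the path in which the bonds change the electronic energy at B3LYP-D3(BJ)/def2-SVP in the gas phase is 8.6 kcal/mol above the minimum at the reactant end of the path, with Si1-C3 at 2.45 Å (bond order 0.11), Si1-C7 at 1.98 Å (0.73).

Next we look for the top of the climb. The transition state lies at 56% of the stretch of the path in which the bonds change, and judged by how far the bond changes have come, the transition state is central.

And its height? The calculation finds a barrier in electronic energy above the minimum at the reactant end of the path at B3LYP-D3(BJ)/def2-SVP in the gas phase that comes to 17.1 kcal/mol. Right beside it stands a barrier in electronic energy above the minimum at the reactant end of the path at ωB97M-V/def2-TZVP//B3LYP-D3(BJ)/def2-SVP in the gas phase that comes to 14.5 kcal/mol.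

Now for the question about the bonds. We take the bond that forms to silicon and the bond that breaks from it, and we ask where on the path each one passes the midpoint of its change. Si1-C3 reaches half of its change at 54% of the stretch of the path in which the bonds change, and Si1-C7 reaches half of its change at 54% of that stretch. And the stretch as a whole? Along the path the bonds change in one stage.

Let us go past the saddle point and look at silicon once more, with the same two distances in view. We find that at 97% of the stretch of the path in which the bonds change the electronic energy at B3LYP-D3(BJ)/def2-SVP in the gas phase is 9.2 kcal/mol above the minimum at the reactant end of the path, with Si1-C3 at 1.97 Å (bond order 0.70), Si1-C7 at 2.54 Å (0.09). For the step as a whole the calculation arrives at a reaction energy of 7.5 kcal/mol in electronic energy between the minima at the two ends of the path at B3LYP-D3(BJ)/def2-SVP in the gas phase.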